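`NC[C:2](C[CH2:4][CH2:1][OH:5])=[O:11]` is the starting molecule of the first reaction, and `C[C:8](C)([OH:9])[NH:7][C:13](=O)O` is the starting molecule of the second reaction.

The first reaction starts from an open chain with three functional groups. A primary amino group sits on a methylene carbon, and this carbon is bonded to the ketone carbon C2, whose oxygen is O11. On the other side of C2 comes an unlabelled methylene group, then the methylene C4, then the methylene C1. C1 bears the hydroxyl oxygen O5, and O5 bears the hydrogen H5. The molecule is an amino ketone with a primary alcohol at the other end of its chain.

The second reaction starts from a molecule built around one carbon, C8. C8 bears two methyl groups, the hydroxyl oxygen O9 and the nitrogen N7. N7 keeps one hydrogen and is bonded to C13, the carbon of a carboxyl group with one doubly bonded oxygen and one hydroxyl group. The molecule is a carbamic acid whose nitrogen carries a carbon with a hydroxyl group of its own.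

Written out in full, the first reaction is `NC[C:2](C[CH2:4][CH2:1][OH:5])=[O:11]>>[O:5]=[CH2:1].NC[C:2]1([OH:11])C[CH2:4]1`. Two bonds form. C4-C2 forms between the methylene carbon and the ketone carbon, and O11-H5 forms at the ketone oxygen. Two bonds break. C1-C4 breaks in the chain, and O5-H5 breaks at the alcohol. C1-O5 rises to a double bond, and C2-O11 drops to a single bond. One fragment is formaldehyde, `[O:5]=[CH2:1]`. The other is a cyclopropanol with an aminomethyl group, `NC[C:2]1([OH:11])C[CH2:4]1`. The ring of this product has three members: C2, C4 and the unlabelled methylene carbon between them. The ketone and the primary alcohol are gone; an aldehyde carbonyl group, a carbocycle and a tertiary alcohol at C2 stand in their place. The reacting atoms form a ring of six atoms: C2, C4, C1, O5, H5 and O11.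

Written out in full, the second reaction is `C[C:8](C)([OH:9])[NH:7][C:13](=O)O>>C[C:8](C)=[NH:7].O=[C:13](O)[OH:9]`. One bond forms, and it is C13-O9, a new bond from the carboxyl carbon to the hydroxyl oxygen. Two bonds break. N7-C13 breaks, which frees the nitrogen from the carboxyl group, and C8-O9 breaks, which takes the hydroxyl group off its carbon. C8-N7 rises to a double bond. O9 keeps its hydrogen throughout. One fragment is the imine of acetone, `C[C:8](C)=[NH:7]`. The other is carbonic acid, `O=[C:13](O)[OH:9]`. The reacting atoms form a ring of four atoms: C8, O9, C13 and N7.

The two reactions are alike in several things that the drawings show. Each starts from a single open-chain molecule that holds nitrogen and oxygen. Each moves a group across the ring of reacting atoms, and each leaves a new double bond in one of its fragments. Each ends in two neutral molecules, one of them with a single carbon atom.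

They part in much else. The group that moves is a lone hydrogen atom in the first reaction and a hydroxyl group, oxygen and hydrogen alike, in the second reaction. The first reaction builds a carbon-carbon bond and a carbocycle; the second reaction builds a carbon-oxygen bond, and both of its products are open. Nitrogen stands aside in a spectator amino group in the first reaction and is one of the reacting atoms in the second reaction.

Read off the two lists of changing bonds, in the first reaction a hydrogen is among the atoms whose bonds form or break, in the second reaction none is; both start from one molecule and end as more than one.

The level is ωB97M-V/def2-TZVP on geometries from B3LYP-D3(BJ)/def2-SVP in the gas phase throughout; each barrier is counted from the minimum at the reactant end of the path. Zero-point and thermal terms come from a frequency calculation at B3LYP-D3(BJ)/def2-SVP, at 298.15 K.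

For the first reaction, in kcal/mol: 67.5 in electronic energy, 64.1 with zero-point energy, 63.5 as an enthalpy, 65.9 as a free energy (harmonic, 1 atm), 65.2 as a free energy (low modes after Grimme, 1 M). The barrier of the second reaction, kind by kind, in kcal/mol: 64.9 (electronic energy), 62.5 (with zero-point energy), 62.5 (enthalpy), 62.6 (free energy, harmonic, 1 atm), 62.5 (free energy, low modes after Grimme, 1 M).

Moving the standard state from 1 atm to 1 M leaves both free-energy barriers as they are: in each reaction one species goes in and one saddle point comes out. The low modes' treatment after Grimme moves the first reaction's barrier by -0.7 and the second's by -0.1 kcal/mol in the last step, apart from the standard state.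

For the hydroxy ketone that hands H5 from O5 to O11, the calculation finds that the first reaction's zero-point step, -3.4 kcal/mol, lies between the first and the last tenth of the 445 reactions from one molecule, where a hydrogen goes from oxygen to oxygen: median -3.3, first and last tenth -4.4 and -1.8 kcal/mol. In the carbamic acid the four atoms C8, O9, C13 and N7 close the ring, and -2.4 kcal/mol is the second reaction's zero-point step; the 2,894 reactions from one molecule with no hydrogen among the atoms whose bonds form or break, whose changing bonds close a ring of four, have a median of -1.9, with the first tenth at -3.3 and the last at -0.8 kcal/mol: it lies between the two tenths.

With one hydrogen handed across in the hydroxy ketone and a whole hydroxyl group handed across in the carbamic acid, zero-point energy shifts the first reaction's barrier by -3.4 and the second reaction's by -2.4 kcal/mol; 1.0 kcal/mol lies between the two steps, and the lower one is the first reaction's. Counted off the drawings, the hydroxy ketone has eleven bonds to hydrogen and the carbamic acid nine; the first reaction has eleven modes above 2,500 cm-1 in the reactant and ten at the saddle point; the second has nine and nine; in both the first count equals the number of bonds to hydrogen atoms. O5-H5 breaks and O11-H5 forms in the hydroxy ketone, and the modes above 2,500 cm-1 move the first reaction's barrier by -5.0 and the second's by 0.0 kcal/mol: the first reaction's part is the lower by 5.0 kcal/mol; all other modes together move the first's by +1.6 and the second's by -2.4 kcal/mol. As in 78 of 100 pairs of this kind, the reaction with a hydrogen among the atoms whose bonds form or break has the lower zero-point step. The modes above 2,500 cm-1 are the stretches of the bonds to hydrogen; in the first reaction the hydrogen whose bond breaks has no such stretch at the saddle point, and that stretch's zero-point energy comes off the barrier.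

Between the hydroxy ketone and the carbamic acid, the first reaction's barrier less the second's is +2.6 kcal/mol in electronic energy and +2.7 kcal/mol in free energy (low modes after Grimme, 1 M): the gap moves by no more than 1.0 kcal/mol.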